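The methyl member: `Fc1cccc([C:9]([CH:6]=[C:1]=[O:5])=[O:10])c1.C[CH:4]=[O:2]>>C[C@H:4]1[O:10][C:9](c2cccc(F)c2)=[CH:6][C:1](=[O:5])[O:2]1`

The trifluoromethyl member: `Fc1cccc([C:9]([CH:6]=[C:1]=[O:5])=[O:10])c1.FC(F)(F)[CH:4]=[O:2]>>Fc1cccc([C:9]2=[CH:6][C:1](=[O:5])[O:2][C@@H:4](C(F)(F)F)[O:10]2)c1`

The two reactions shown share their class: either one, taken from left to right as drawn, is a [4+2] cycloaddition of an alpha-oxoketene with a carbonyl compound to a 1,3-dioxin-4-one.

The methyl member and the trifluoromethyl member differ in a single group, the one on C4: methyl in the former, trifluoromethyl in the latter. On the left-hand side of each reaction stand two molecules. One is the same in both members, an alpha-oxoketene in which C9 carries a fluorophenyl group and the ketone oxygen O10, while C6 links C9 to the ketene carbon C1, which ends in O5. The other is an aldehyde, with C4 double-bonded to O2. On the right-hand side stands one molecule, a six-membered ring running through C4, O10, C9, C6, C1 and O2. Two new bonds close this ring: O10-C4 forms, and C1-O2 forms. Three drawn double bonds are gone: C4-O2 drops to a single bond, O10-C9 drops to a single bond, and C6-C1 drops to a single bond. C9-C6 rises to a double bond. The changed group sits directly on an atom whose bonds change, on both sides of the reaction. In the aldehyde it is bonded to the carbonyl carbon C4, next to O2. In the ring it is bonded to C4, the ring carbon between O2 and O10, and stands outside the ring. The three fluorine atoms of the trifluoromethyl group lie one atom further off from C4.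

The four reaction energies are electronic energies, computed at B3LYP-D3(BJ)/def2-SVP; in the solvent model no structure is relaxed again: reactants and products stand as optimised in the gas phase; which member has the lower, that is the more negative, reaction energy is said only for differences above 1.0 kcal/mol; one definition serves both members: right-hand side less left-hand side, taken between the separate, relaxed molecules of the two sides.

The methyl member has a reaction energy of -34.4 kcal/mol in the gas phase, the trifluoromethyl member one of -36.2 kcal/mol; the trifluoromethyl member's reaction energy is the lower of the two, by 1.8 kcal/mol.

In a conductor-like polarizable continuum model of toluene, -33.5 kcal/mol is computed as the reaction energy of the methyl member, -35.5 kcal/mol as that of the trifluoromethyl member; the difference comes to 2.0 kcal/mol, and the lower value belongs to the trifluoromethyl member.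

Run the trifluoromethyl member's reaction forwards and the methyl member's backwards, on paper: the energy of that exchange is the trifluoromethyl member's reaction energy less the methyl member's.

Between the gas phase and the conductor-like model of toluene the shifts in reaction energy are +0.9 kcal/mol for the methyl member, +0.7 kcal/mol for the trifluoromethyl member: the difference goes from -1.8 kcal/mol to -2.0 kcal/mol, a change of 0.2 kcal/mol.

Within the class (824 counted pairs from 468 reactions), the median sizes are 0.9 kcal/mol for the shift of a reaction energy and 0.3 kcal/mol for the change of a difference; in eight pairs out of ten the change stays at 0.6 kcal/mol or less; 551 pairs can be ranked in the gas phase, and in the conductor-like model of toluene the ranking is unchanged in 524, reversed in none and lost, as too close, in 27; this pair was itself counted.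

Given a further pair from this class, take the difference in the conductor-like model of toluene to be its value in the gas phase: within 0.6 kcal/mol of that value eight times out of ten; the lower member stays the lower in 524 of 551 pairs that can be ranked; the 0.3 kcal/mol of a difference compares with 0.9 kcal/mol for a reaction energy on its own: at least double; whether the continuum model is right in itself, these counts do not say.

Held against that rule, this pair's difference changes by 0.2 kcal/mol, within the rule's 0.6 kcal/mol; in the gas phase as in the conductor-like model of toluene, the lower reaction energy belongs to the trifluoromethyl member.

How often such an estimate holds was counted on some computed cases of the class; for further cases it may hold less often.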